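Two bonds have to be broken, and none made between atoms that start apart, in `CC(C)Cc1ccc(-[c:7]2[n:9][n:2][n:5](C)[n:4]2)o1>>CC(C)Cc1ccc([C:7]#[N+:4][N-:5]C)o1.[N:9]#[N:2]`: C7-N9 and N5-N2. As drawn, from left to right, this step is a loss of dinitrogen from a 2-substituted tetrazole to a nitrile imine.

The reactant is a tetrazole, a five-membered ring of one carbon and four nitrogen atoms, joined through its carbon to a furan. Read round from the carbon, the atoms are C7, N9, N2, N5 and N4, and N4 is bonded back to C7. C7 bears no hydrogen: its substituent is the furan, attached at a ring carbon next to the furan oxygen. The other carbon next to that oxygen carries an isobutyl group. N5 bears a methyl group and lies between N2 and N4, while N9, N2 and N4 carry no substituent. Breaking C7-N9 and N5-N2 cuts the tetrazole at two places and frees the neighbouring pair N9 and N2 as dinitrogen, drawn with a triple bond between them and no other partner. What remains is an open chain that runs from the furan carbon through C7, N4 and N5 to the methyl group. In the drawn product, C7 and N4 share a triple bond, N4 carries a formal positive charge and N5 a formal negative charge, and these formal charges cancel. N5 has two bonded partners there, N4 and the methyl carbon.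

The geometries are those optimised in the gas phase, and a solvent model enters by single-point energies on them; every barrier here is an electronic energy at B3LYP-D3(BJ)/def2-SVP; every barrier is taken from the reactant at its lowest located minimum. This step's barrier is 47.2 kcal/mol in a conductor-like polarizable continuum model of acetonitrile and 48.2 kcal/mol in the SMD (solvation model based on density) continuum model of acetonitrile; that makes a shift of +1.0 kcal/mol. Taking the 274 counted steps of the class together, eight of ten shifts lie from +0.7 kcal/mol to +1.3 kcal/mol, around a median of +1.1 kcal/mol; this step belongs to those counted and lies within that span. As for a further step of this class, its barrier in the conductor-like model of acetonitrile plus 1.1 kcal/mol stands for the one in the SMD model of acetonitrile, in most cases within 0.4 kcal/mol (so far does the span reach from its median); no error of a continuum model is in that margin, only the spread of the shift. For the step at hand, 47.2 kcal/mol plus 1.1 kcal/mol gives 48.3 kcal/mol; computed in the SMD model of acetonitrile, the barrier is 48.2 kcal/mol, so that 0.1 kcal/mol lies between the two, inside the margin; without the 1.1 kcal/mol of the rule the gap is 1.0 kcal/mol.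

How often such an estimate holds was counted on some computed cases of the class; for further cases it may hold less often.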